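The bonds to be made and broken come straight off the drawn reaction, `N#[C:6]/[C:8](N)=[C:9](/N)[C:4]#N>>N[C:8]#[C:9]N.N#[C:6][C:4]#N`: C4-C6 has to be made, and C9-C4 and C8-C6 have to be broken. What is called its class here: steps of two public data sets, computed anew, whose bonds form, break and change in order between the same elements and in the same pattern as this one's. The starting molecule is diaminomaleonitrile, an alkene with four groups on its double bond between C8 and C9. C8 carries an amino group and a cyano group whose carbon is C6. C9 carries an amino group and a cyano group whose carbon is C4. As drawn, the two cyano groups stand on the same side of the double bond, and the two amino groups on the other side. C6 and C4 have no bond to each other in the reactant; they are linked through C8 and C9. Each of them has a triple bond to its nitrogen, and both triple bonds appear unchanged on the product side. The amino groups stay on C8 and C9, no hydrogen moves, and no atom carries a formal charge on either side of the arrow. One molecule goes in and two come out. At the saddle point C4, C6, C8 and C9 form a ring of four atoms. What is new in the products is the C4-C6 bond, which joins the two cyano groups into cyanogen, `N#CC#N`, and the triple bond between C9 and C8 in diaminoacetylene, `N[C:8]#[C:9]N`, where C8 and C9 each now bear one amino group and the triple bond. Barriers from the minimum at the reactant end of the path, in electronic energy, in the gas phase, on geometries optimised at B3LYP-D3(BJ)/def2-SVP. From B3LYP/def2-SVP to B3LYP-D3(BJ)/def2-SVP this step's barrier goes from 92.6 kcal/mol to 92.5 kcal/mol: by -0.1 kcal/mol. Of its class 64 steps are computed alike: for them that move has a median of -0.1 kcal/mol, and eight of ten lie between -0.8 kcal/mol and +0.5 kcal/mol: this step lies inside that span. The class's median move, -0.1 kcal/mol, is small: what counts on a next step of this class computed alike is the allowance: the barrier at B3LYP/def2-SVP with the median added came within 0.7 kcal/mol of the barrier at B3LYP-D3(BJ)/def2-SVP in eight of ten or more of these steps. On this step itself 92.6 kcal/mol with the median added gives 92.5 kcal/mol, 0.0 kcal/mol from the 92.5 kcal/mol at B3LYP-D3(BJ)/def2-SVP: within that allowance; without the median added the miss is 0.1 kcal/mol; this step is itself among the 64 steps counted.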